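Which bonds change in this step, and how high is its barrier?

Look at the groups on the ring in the drawn step: `CCC(=O)[C:8]1=[CH:6][CH:1]=[CH:4][C@@:5]1(C)[CH:2]=O>>CCC(=O)[C@:8]1([CH:2]=O)[CH:6]=[CH:1][CH:4]=[C:5]1C`.

The step drawn here, read from left to right, is a [1,5]-sigmatropic shift of an acyl group around a cyclopentadiene ring.

The reactant has a five-membered carbon ring, and its ring atoms run C8, C6, C1, C4, C5 and back to C8. C5 is the one saturated ring atom. It has four carbon neighbours: the ring atoms C4 and C8, a methyl group, and the formyl carbon C2, which carries a doubly bonded oxygen and a hydrogen. Next to it in the ring stands C8, which has a double bond to C6 and bears a propanoyl group outside the ring, attached through its carbonyl carbon. C6, C1 and C4 each carry one hydrogen, and the second ring double bond joins C1 and C4.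

In this step C2-C5 breaks and C2-C8 forms, so the formyl group leaves C5 for its ring neighbour C8. Around the ring, C8-C6 drops to a single bond and C1-C4 drops to a single bond, while C5-C4 rises to a double bond and C6-C1 rises to a double bond. In the product, `CCC(=O)[C@:8]1([CH:2]=O)[CH:6]=[CH:1][CH:4]=[C:5]1C`, the saturated ring atom is C8, which bears the formyl group and the propanoyl group, and C5 is a doubly bonded ring carbon with the methyl group as its one substituent.

The geometries come from B3LYP-D3(BJ)/def2-SVP; the barriers, electronic energies in the gas phase, count from the reactant at its lowest located minimum. Between M06-2X/def2-TZVP and ωB97M-V/def2-TZVP this step's barrier moves by +1.5 kcal/mol: from 14.8 kcal/mol to 16.3 kcal/mol. Of its class 136 steps are computed alike: for them that move has a median of +1.6 kcal/mol, and eight of ten lie between +1.2 kcal/mol and +1.9 kcal/mol: this step lies inside that span. For a next step of this class computed alike: add the class's median to the barrier at M06-2X/def2-TZVP and allow for 0.4 kcal/mol: in eight of ten or more of these steps the sum lay that near the barrier at ωB97M-V/def2-TZVP. For this step the sum is 16.4 kcal/mol and the barrier at ωB97M-V/def2-TZVP 16.3 kcal/mol: 0.1 kcal/mol apart, within the allowance; taken as it is, the barrier at M06-2X/def2-TZVP misses that at ωB97M-V/def2-TZVP by 1.5 kcal/mol; this step is one of the 136 steps counted.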